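The reactant side as drawn is an open chain: an ethyl group on an ether oxygen, then a carbon that bears an amino group, then a primary amide.

`C[CH2:5]OC(N)[C:4](N)=[O:8]>>C[CH:5]1OC(N)[C:4]1(N)[OH:8]`

On the product side a four-membered ring with one oxygen stands in its place, and the amide carbonyl has become a hydroxyl group. C5-C4 forms, O8-H5 forms, C5-H5 breaks.

In the order reactant end of the path, transition state, product end, the bonds that change have these Wiberg orders (IAO basis, at B3LYP-D3(BJ)/def2-SVP): C5-C4 0.00, 0.23, 0.93; O8-H5 0.00, 0.65, 0.86; C5-H5 0.94, 0.16, 0.00; C4-O8 1.72, 1.20, 0.98.

C5-H5 is a bond of the methylene group next to the ether oxygen, and C5-C4 is the bond that closes the ring onto the amide carbon; at the transition state C5-H5, which breaks, has gone through 83% of its change in bond order, the most among the bonds that form or break, and C5-C4, which forms, through 24%, the least.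

A synchronicity of 1 would mean that the bonds that form or break (C5-C4, O8-H5 and C5-H5) have all gone through the same share of their change in bond order at the transition state; it is 0.70, and the bonds that only change their order are not counted in it.

Atom by atom, the IAO charge, at B3LYP-D3(BJ)/def2-SVP, in e at the reactant end of the path, the transition state, the product end: C5 -0.03, -0.30, 0.08; H5 0.12, 0.35, 0.34; O8 -0.48, -0.47, -0.52; C4 0.40, 0.39, 0.30.

C5 is the ethyl carbon attached to the ether oxygen, with the methyl group on its other side, and C5 is more negative at the transition state than at either end of the path: by 0.27 e than at the reactant end, by 0.38 e than at the product end.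

H5 starts on that methylene carbon and ends as the hydrogen of the hydroxyl group on O8; the largest shift toward positive charge among the named atoms on the way to the transition state is H5's: 0.23 e.

Reactant end of the path, transition state, product end: in that order, the sum of the Wiberg orders of the changing bonds that end at one atom: C5 (C5-C4 and C5-H5): 0.94, 0.39, 0.93, the transition state's the lowest of the three; H5 (O8-H5 and C5-H5): 0.94, 0.81, 0.86, the transition state's neither the lowest nor the highest of the three by as much as 0.10.

Where a labelled atom with two or more changing bonds is more negative at the transition state than at either end of the path, the sum of these bonds' orders is lowest at the transition state, by 0.10 or more against both ends, in 95 of every 100 such atoms in the steps computed for this set as this one was, neither lowest nor highest by that much in 5, and highest in 0; C5 belongs to the 95 with the lowest sum at the transition state.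

At the transition state the reacting atoms C5, H5, O8 and C4 form a ring of four atoms. For this passage of H5 with ring closure at the amide carbon the calculation gives a barrier in electronic energy above the minimum at the reactant end of the path at ωB97M-V/def2-TZVP//B3LYP-D3(BJ)/def2-SVP in the gas phase that comes to 77.7 kcal/mol.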